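`CN1[CH2:3][C:9](Oc2ccccc2)=[C:5](C)[CH2:4]1>>Cn1[cH:3][c:9](Oc2ccccc2)[c:5](C)[cH:4]1.[H][H]`

`CC(C)[C:9]1=[C:5](C)[CH2:4]N(C)[CH2:3]1>>CC(C)[c:9]1[c:5](C)[cH:4]n(C)[cH:3]1.[H][H]`

One class holds both reactions shown: taken from left to right as drawn, either one is a loss of dihydrogen from a five-membered ring (a 1,4-elimination across the ring).

Both members share one ring skeleton: a five-membered ring of a nitrogen bearing a methyl group, the methylene carbons C3 and C4 on either side of that nitrogen, and C9 and C5 joined by the ring's double bond, with a methyl group on C5. On the left-hand side of the phenoxy member and of the isopropyl member stands this one molecule; on the right-hand side stand two molecules, a pyrrole ring and dihydrogen. In both reactions the H3-C3 bond and the C4-H4 bond break, and the H3-H4 bond forms in the dihydrogen. In the ring, C3-C9 and C5-C4 each gain double-bond character, and C9-C5 drops to a single bond. The one group that is changed stands on C9 on both sides: in the phenoxy member an oxygen bonded to C9 carries a phenyl ring, and in the isopropyl member the central carbon of the isopropyl group, which carries two methyl groups, is bonded to C9. C9 is itself an atom whose ring bonds change, and it is next to C3, which gives up H3. C4, which gives up H4, is separated from C9 by C5.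

The four reaction energies are computed at B3LYP-D3(BJ)/def2-SVP for the gas phase; reactants and products keep the structures optimised at B3LYP-D3(BJ)/def2-SVP, where their harmonic frequencies are computed as well; which member has the lower, that is the more negative, reaction energy is said only for differences above 1.0 kcal/mol; one definition serves both members: right-hand side less left-hand side, taken between the separate, relaxed molecules of the two sides; the zero-point-corrected energy of a molecule is its electronic energy together with what its harmonic vibrations hold at absolute zero. In electronic energy the reaction energy of the phenoxy member is 8.7 kcal/mol and that of the isopropyl member 6.8 kcal/mol; the difference comes to 1.9 kcal/mol, and the lower value belongs to the isopropyl member. In the zero-point-corrected energy the phenoxy member shows a reaction energy of 0.8 kcal/mol, the isopropyl member one of -0.9 kcal/mol; the isopropyl member's reaction energy is the lower of the two, by 1.7 kcal/mol. On paper, the isopropyl member's reaction forwards and the phenoxy member's backwards add up to an exchange, whose energy is the isopropyl member's reaction energy less the phenoxy member's. As the kind of energy changes, the phenoxy member's reaction energy shifts by -7.9 kcal/mol, the isopropyl member's by -7.7 kcal/mol; the difference reads -1.9 kcal/mol in electronic energy and -1.7 kcal/mol in the zero-point-corrected energy and so changes by 0.2 kcal/mol. Within the class (213 counted pairs from 178 reactions), the median shift of a reaction energy is 7.7 kcal/mol in size, the median change of a difference 0.1 kcal/mol; eight in ten differences change by 0.1 kcal/mol or less; of 88 pairs with a lower member in electronic energy, that member is still the lower in the zero-point-corrected energy in 80, the other one in none, and the call is too close in 8; this pair was itself counted. Looking ahead to the next pair of this class, estimate the difference in the zero-point-corrected energy by the one in electronic energy; eight times out of ten the two lie within 0.1 kcal/mol; in 80 of the 88 ranked pairs the lower member stays the same; for a single reaction energy the median shift is 7.7 kcal/mol, two times the difference's 0.1 kcal/mol or more; the accuracy of the harmonic treatment is not what these counts test. Carried over unchanged, this pair's difference would be off by 0.2 kcal/mol, outside the 0.1 kcal/mol allowed; and the isopropyl member keeps the lower reaction energy from electronic energy to the zero-point-corrected energy.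

How often such an estimate holds was counted on some computed cases of the class; for further cases it may hold less often.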